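Which groups sit at the reacting atoms? The step is written `C/[CH:1]=[C:2](/C)[C:8](=[O:7])[NH2:5]>>C[C@H:1]([C:2](C)=[C:8]=[O:7])[NH2:5]`. In the reactant, C1 and C2 are the two carbons of a carbon-carbon double bond. C1 carries a methyl group and one hydrogen; C2 carries a methyl group and the carbonyl carbon C8. C8 belongs to a primary amide: it bears O7 by a double bond and the amino group, on N5, by a single bond. N5 carries two hydrogens. The molecule has no ring and no formal charge.

The steps of its class are taken from two public data sets and computed anew: those in which the same pattern of bonds between the same elements forms, breaks and changes in order.

Which atom changes its partner? Nitrogen does. The C8-N5 bond breaks and the N5-C1 bond forms, and the amino group passes from the carbonyl carbon to the other end of the double bond, across C2. One bond forms and one breaks, both to N5. N5 keeps its two hydrogens, and no bond to hydrogen forms or breaks anywhere in the step.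

What becomes of the bonds between the carbons? C2-C1 drops to a single bond, and C8-C2 rises to a double bond. C8-O7 is drawn double on both sides of the arrow.

What do the reacting atoms form at the saddle point? Four of the labelled atoms, N5, C1, C2 and C8, form a ring there, and O7 stands outside it.

What is new in the product? It is a ketene: C8 now bears O7 and C2, each by a double bond, and nothing else. C1 is a stereocentre bearing its hydrogen, its methyl group, C2 and the amino group.

Electronic energies in the gas phase, barriers from the minimum at the reactant end of the path; both levels on geometries from B3LYP-D3(BJ)/def2-SVP. The barrier of this step: 64.0 kcal/mol at M06-2X/def2-TZVP; 62.4 kcal/mol at ωB97M-V/def2-TZVP; the move, -1.6 kcal/mol. Among the 181 steps of its class computed alike the median move is -1.5 kcal/mol; between -2.2 kcal/mol and -0.9 kcal/mol lie eight of ten: this step lies inside that span. For a next step of this class computed alike: add the class's median to the barrier at M06-2X/def2-TZVP and allow for 0.7 kcal/mol: in eight of ten or more of these steps the sum lay that near the barrier at ωB97M-V/def2-TZVP. For this step too the sum came within the allowance: 62.5 kcal/mol, 0.1 kcal/mol from its barrier at ωB97M-V/def2-TZVP; taken as it is, the barrier at M06-2X/def2-TZVP misses that at ωB97M-V/def2-TZVP by 1.6 kcal/mol; this step is one of the 181 steps counted.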